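Student: This azide can add across this boron-bearing alkene in two orientations; how do the two paths differ, and how far apart do their barriers come out?

Tutor: Begin with what the two paths share. Both start from the azide `CC[N:3]=[N+:4]=[N-:2]` and the alkene `COB(OC)/[CH:5]=[CH:1]/C`. In the azide, N3 carries the ethyl group, N2 is the terminal nitrogen, and N4 stands between them. In the alkene, C5 carries the boron with its two methoxy groups, and C1 carries the methyl group. Two new bonds form on either path, and a five-membered ring closes with three nitrogens and two carbons in it. The C5-C1 double bond drops to a single bond, and N3-N4 drops to a single bond as well.

The fork lies in which carbon meets which nitrogen. One path, `CC[N:3]=[N+:4]=[N-:2].COB(OC)/[CH:5]=[CH:1]/C>>CC[N:3]1[N:4]=[N:2][C@H:1](C)[C@H:5]1B(OC)OC`, forms N3-C5 and N2-C1. It ends at `CCN1N=N[C@H](C)[C@H]1B(OC)OC`, with the methyl-bearing carbon at the terminal nitrogen. The other path, `CC[N:3]=[N+:4]=[N-:2].COB(OC)/[CH:5]=[CH:1]/C>>CC[N:3]1[N:4]=[N:2][C@@H:5](B(OC)OC)[C@@H:1]1C`, forms N3-C1 and N2-C5. It ends at `CCN1N=N[C@@H](B(OC)OC)[C@@H]1C`, with the methyl-bearing carbon at the substituted nitrogen.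

That leaves three open questions. How far have the new bonds come at each transition state? How high is each barrier? And what tells the two transition states apart?

Take the bonds. At each transition state the reacting atoms form a ring of five atoms. Bond orders are Wiberg bond orders in the IAO basis and charges are IAO charges, at B3LYP-D3(BJ)/def2-SVP. On the path with methyl at the terminal nitrogen, N3-C5 stands at 32% of its change in bond order at the transition state of the methyl-bearing carbon at terminal nitrogen path, and N2-C1 stands at 41% of its change in bond order. Turning to the path with methyl at the substituted nitrogen, N3-C1 stands at 38% of its change in bond order at the transition state of the methyl-bearing carbon at substituted nitrogen path, and N2-C5 stands at 32% of its change in bond order. For the position along the path, the transition state is early in both paths.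

Now the heights. Energies are given in electronic energy at ωB97M-V/def2-TZVP//B3LYP-D3(BJ)/def2-SVP in the gas phase and a barrier is counted from the separated molecules, unless something else is named. Here is the comparison of the two paths: from the methyl-bearing carbon at terminal nitrogen path to the methyl-bearing carbon at substituted nitrogen path the barrier in electronic energy above the separated molecules at ωB97M-V/def2-TZVP//B3LYP-D3(BJ)/def2-SVP in the gas phase goes down by 4.7 kcal/mol, from 19.4 kcal/mol to 14.7 kcal/mol. The methyl-bearing carbon at substituted nitrogen path is favoured over the methyl-bearing carbon at terminal nitrogen path, of the paths computed.

What about the two closed rings? The reaction energy in electronic energy between the separate, relaxed molecules of the two sides at ωB97M-V/def2-TZVP//B3LYP-D3(BJ)/def2-SVP in the gas phase on the methyl-bearing carbon at terminal nitrogen path, -30.2 kcal/mol, and that on the methyl-bearing carbon at substituted nitrogen path, -30.1 kcal/mol, are about the same.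

Next, look at the atoms of the new bonds at the two transition states, starting with the azide ends. At the ethyl-bearing nitrogen, the charge on N3 at the transition state of the methyl-bearing carbon at terminal nitrogen path, -0.19 e, and that at the transition state of the methyl-bearing carbon at substituted nitrogen path, -0.19 e, are about the same. At the terminal nitrogen, the charge on N2 at the transition state of the methyl-bearing carbon at terminal nitrogen path, -0.20 e, is more negative than that at the transition state of the methyl-bearing carbon at substituted nitrogen path, -0.17 e. On the alkene side, the boron-bearing carbon shows a charge of -0.25 e on C5 at the transition state of the methyl-bearing carbon at terminal nitrogen path, and the same carbon shows a charge of -0.32 e on C5 at the transition state of the methyl-bearing carbon at substituted nitrogen path. The methyl-bearing carbon shows a charge of -0.10 e on C1 at the transition state of the methyl-bearing carbon at terminal nitrogen path, and the same carbon shows a charge of -0.04 e on C1 at the transition state of the methyl-bearing carbon at substituted nitrogen path.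

Set beside the gap above a second pair of barriers: the barrier in electronic energy above the separated molecules at B3LYP-D3(BJ)/def2-SVP in the gas phase on the methyl-bearing carbon at substituted nitrogen path, 8.6 kcal/mol, is lower than that on the methyl-bearing carbon at terminal nitrogen path, 11.8 kcal/mol.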